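What can be read off the drawing before any number is asked for? The reactant `Nc1[nH][cH:8][cH:7][cH:6]1` is a five-membered ring with one ring nitrogen that carries a hydrogen. An amino group sits on one of the carbons next to that nitrogen. C8 is the other carbon next to the ring nitrogen, and it bears one hydrogen. C7 is the neighbour of C8 and holds H7. C6 lies beyond C7 and links it to the amino-bearing carbon. In the product `N[C+]1N[CH2:8][C-:7]=[CH:6]1` C8 carries two hydrogens, C7 is drawn with a negative charge and with two ring neighbours only, and the amino-bearing carbon is drawn with a positive charge.

Which bonds must change? C7-H7 breaks and C8-H7 forms. H7, C7 and C8 make up a ring of three atoms at the transition state.

What would one expect from this alone? The forecaster reasoned that the reactant would give up its cyclic delocalisation for a ring with a divalent carbon. It thought that the two nitrogen groups could only partly make up for this loss. The forecaster argued that the reverse shift should be very easy, so the forward barrier should lie just above a costly product. The forecaster pictured H7 bridging the two carbons, so the two bonds to H7 were expected to change concurrently. The forecaster held that so costly a step should have a transition state like the product, with H7 expected to be mostly handed over there. The forecaster assumed that there would be no intermediate and no hidden second event.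

Two conventions have to be fixed before the path can be followed. For the energies, unless something else is named, an energy here is an electronic energy at B3LYP-D3(BJ)/def2-SVP in the gas phase, and a barrier is counted from the minimum at the reactant end of the path. For the bonds, by bond order is meant the Wiberg bond order in the IAO basis, by charge the IAO charge.

Where does H7 stand near the start of the stretch, and what has been paid there? The calculation finds that 11% into the stretch of the path in which the bonds change, the electronic energy at B3LYP-D3(BJ)/def2-SVP in the gas phase stands at 46.8 kcal/mol above the minimum at the reactant end of the path; C8-H7 is 1.69 Å long (bond order 0.08), C7-H7 is 1.15 Å long (0.86).

The next thing to look at is the far side of the summit, with the same two bonds to H7. There, 76% into that stretch the energy stands at 65.9 kcal/mol; C8-H7 is 1.15 Å long (bond order 0.76), C7-H7 is 1.63 Å long (0.15).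

Where between these points does the summit lie? By the calculation, the transition state comes at 53% of the stretch of the path in which the bonds change. On its position, the blind forecast that the transition state would be late does not hold: judged by how far the bond changes have come, the transition state is central.

How do the two bonds to H7 stand at that summit? According to the calculation, C7-H7 and C8-H7 are about equally far along at the transition state. On the sequence, the blind forecast that the two bonds would change together along the path is left without a verdict here.

Does anything interrupt the transfer on the way? On the shape of the path, the forecast that the path would run in one stage holds: along the path the bonds change in one stage.

How high is the summit? The calculation gives a 71.1 kcal/mol barrier in electronic energy above the minimum at the reactant end of the path at B3LYP-D3(BJ)/def2-SVP in the gas phase. On the same geometries it gives a 68.5 kcal/mol barrier in electronic energy above the minimum at the reactant end of the path at ωB97M-V/def2-TZVP//B3LYP-D3(BJ)/def2-SVP in the gas phase. On the height, the blind forecast of 68.0 kcal/mol for the barrier in electronic energy above the minimum at the reactant end of the path at B3LYP-D3(BJ)/def2-SVP in the gas phase came out 3.1 kcal/mol too low.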